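`C=C/[CH:9]=[CH:3]\[CH:4]=[C:1](\C(F)(F)F)[CH2:6]C`

A first thought on seeing the two structures goes to the atom named H6: `C=C/[CH:9]=[CH:3]\[CH:4]=[C:1](\C(F)(F)F)[CH2:6]C>>C=C[CH2:9]/[CH:3]=[CH:4]\[C:1](C(F)(F)F)=[CH:6]\C`. On the left it sits on C6, the methylene carbon of the ethyl group on C1, and on the right it sits on C9. C1 also bears the trifluoromethyl group and is double-bonded to C4. C4 is joined by a single bond to C3, C3 is double-bonded to C9, and C9 carries the vinyl group. H6-C9 forms and H6-C6 breaks, while C6-C1 and C4-C3 each rise to a double bond and C1-C4 and C3-C9 each drop to a single bond. The step drawn here, read from left to right, is a [1,5]-sigmatropic hydrogen shift.

The forecaster pictured H6 shared between C6 and C9 at the saddle point. It reasoned that the trifluoromethyl group on C1 should make that hydrogen slightly more acidic in character. The forecaster judged that this should do little for a neutral shift and should leave the barrier nearly untouched. The forecaster argued that the vinyl group would lose its conjugation with the diene once C9 becomes saturated. That loss should place the product above the reactant. The forecaster concluded that these effects should leave the barrier close to that of a shift in a simple pentadiene. The same reasoning led to the expectation of a central transition state. H6-C6 should be a bit longer there than H6-C9, and both should lie in the range of a hydrogen shared between two carbons.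

How high is the pass? For the energies that follow, energies are given in electronic energy at ωB97M-V/def2-TZVP//B3LYP-D3(BJ)/def2-SVP in the gas phase, unless something else is named, and a barrier is counted from the reactant at its lowest located minimum. Passage over the saddle point takes a 43.9 kcal/mol barrier in electronic energy above the reactant at its lowest located minimum at ωB97M-V/def2-TZVP//B3LYP-D3(BJ)/def2-SVP in the gas phase. The blind forecast of 36.0 kcal/mol for the barrier in electronic energy above the reactant at its lowest located minimum at ωB97M-V/def2-TZVP//B3LYP-D3(BJ)/def2-SVP in the gas phase lies 7.9 kcal/mol under the calculated value.

What of the two bonds to the migrating atom? Along the breaking side the path has H6-C6 measuring 1.10 Å at the reactant end of the path and H6-C6 measuring 1.42 Å at the transition state. The forecast of 1.43 Å for H6-C6 is 0.01 Å longer than the calculated value and counts as a hit. The forming side shows H6-C9 measuring 1.11 Å at the product end of the path and H6-C9 measuring 1.45 Å at the transition state. The forecast of 1.38 Å for H6-C9 is 0.07 Å shorter than the calculated value and counts as a hit.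

How far has each bond come at the top of the pass? Here by bond order is meant the Wiberg bond order in the IAO basis, by charge the IAO charge, at B3LYP-D3(BJ)/def2-SVP. The optimised structure has an H6-C9 bond order of 0.44 at the transition state and an H6-C6 bond order of 0.46. The carbon chain carries a C6-C1 bond order of 1.36 and a C1-C4 bond order of 1.36. It also carries a C4-C3 bond order of 1.53 and a C3-C9 bond order of 1.29. Counted between the two ends of the path, H6-C9 has covered 47% of the way to its product bond order, and H6-C6 has covered 52% of the way to its product bond order. The two forming and breaking bonds have made 49% of their change in bond order on average. The same structure has a synchronicity of 0.95 at the transition state, and along the path H6-C6 and H6-C9 change together. Along the path the bonds change in one stage. The blind forecast that the transition state would be central holds: the transition state is central.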